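I start with what is drawn: `Fc1c(F)c(F)c([N:6]=[N+:4]=[N-:8])c(F)c1F.C1C[CH:2]=[CH:5]O1>>Fc1c(F)c(F)c([N:6]2[N:4]=[N:8][C@H:2]3CCO[C@@H:5]23)c(F)c1F`. On the left stands the azide. N6 carries a benzene ring with five fluorine atoms. N4 is the central nitrogen, with the formal plus charge. N8 is the terminal nitrogen, with the formal minus charge. The partner is a five-membered ring with one oxygen. Its double bond runs between C2 and C5. C5 sits next to the ring oxygen. C2 sits next to a methylene group. Each of the two carries one hydrogen. The two ends of the double bond have different neighbours, so the labels matter. N6 goes to C5. N8 goes to C2. I commit to that mapping.

As drawn, from left to right, this step is a 1,3-dipolar cycloaddition of an azide to an alkene.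

Two bonds form, N6-C5 and N8-C2. The double bond C5-C2 drops to a single bond. N6-N4 drops to a single bond as well. The product as drawn has a second five-membered ring, fused to the first. N6, N4, N8, C2 and C5 make up that ring. C2 and C5 each end up with four different neighbours.

That much the drawing gives me. Three things stay open: where the transition state lies, how high it stands, and whether the two new bonds change together or one after the other.

Before any number I fix the terms. Energies are given in electronic energy at B3LYP-D3(BJ)/def2-SVP in the gas phase and a barrier is counted from the complex of the two partners, unless something else is named. By bond order is meant the Wiberg bond order in the IAO basis, by charge the IAO charge.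

Now the path. I look at N8 and C2, then at N6 and C5. Once 26% of the stretch of the path in which the bonds change lies behind, the electronic energy at B3LYP-D3(BJ)/def2-SVP in the gas phase has come to 14.6 kcal/mol above the complex of the two partners; N6-C5 measures 2.42 Å (bond order 0.14), N8-C2 measures 2.22 Å (0.27).

Where does the transition state lie? 34% of the stretch of the path in which the bonds change lies before the transition state.

How high does it stand? The calculation gives a barrier of 15.1 kcal/mol at B3LYP-D3(BJ)/def2-SVP in the gas phase, in electronic energy, above the complex of the two partners. Beside it stands a barrier of 20.1 kcal/mol at ωB97M-V/def2-TZVP//B3LYP-D3(BJ)/def2-SVP in the gas phase, in electronic energy, above the complex of the two partners.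

Which of the two new bonds has come further there? N8-C2 is further along than N6-C5 at the transition state.

How far have the bond changes come there? Judged by how far the bond changes have come at the transition state, 29% on average (under 40% early, over 60% late), the transition state is early; the per cent of the stretch says where it lies on the way, which is another measure.

Do N8-C2 and N6-C5 change together or one after the other? Along the path N6-C5 lags behind N8-C2.

And where does each reach the middle of its change? N8-C2 reaches half of its change at 42% of the stretch of the path in which the bonds change, and N6-C5 reaches half of its change at 65% of that stretch.

The path has a single stage.

Now I go on along the stretch. I look at N6-C5 and N8-C2 again. Once 100% of the stretch of the path in which the bonds change lies behind, the electronic energy at B3LYP-D3(BJ)/def2-SVP in the gas phase has come to 13.7 kcal/mol below the complex of the two partners; N6-C5 measures 1.61 Å (bond order 0.84), N8-C2 measures 1.48 Å (0.98).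

The path goes on beyond the point at 100% of that stretch: the energy there is still 11.9 kcal/mol above the minimum at the product end of the path. The step has a reaction energy of -25.6 kcal/mol at B3LYP-D3(BJ)/def2-SVP in the gas phase, in electronic energy, between the minima at the two ends of the path.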